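In `C=N/[CH:2]=[C:7](\[OH:6])[C:8](=C)C>>[H]/[O+:6]=[C-:7]\[CH:2](N=C)[C:8](=C)C`, the bond C8-C2 has to be made and the bond C7-C8 has to be broken. In this step a carbon-carbon bond forms, a carbon-carbon bond breaks, a carbon-oxygen single bond becomes a double bond and a carbon-carbon double bond becomes a single bond; the steps of its class, steps that start from one molecule, taken from a public data set and computed anew, all share this pattern of bonds between the same elements. The class takes in which changing bonds share an atom and leaves out all else in a structure; in size the members go up to 10 non-hydrogen atoms. The reactant is an open-chain enol, with its carbon-carbon double bond between C2 and C7. C2 bears one hydrogen and a nitrogen, and that nitrogen is joined by a double bond to a methylene carbon. C7 bears the hydroxyl group, O6 with its hydrogen, and C8. C8 is itself an alkene carbon, with a methylene end and a methyl group. In the step, C8 passes with these two groups from C7 to the neighbouring C2. C7-O6 rises to a double bond, and C7-C2 drops to a single bond. At the saddle point C2, C7 and C8 make a ring of three atoms, and O6 lies outside that ring. New in the product is a C2 with four neighbours: its hydrogen, the nitrogen, C7 and C8. C7 now has two neighbours, C2 and O6, and bears a formal negative charge. O6 bears its hydrogen and a formal positive charge. Barriers from the minimum at the reactant end of the path, in electronic energy, in the gas phase, on geometries optimised at B3LYP-D3(BJ)/def2-SVP. -0.7 kcal/mol: by so much this step's barrier moves from B3LYP/def2-SVP, 83.2 kcal/mol, to B3LYP-D3(BJ)/def2-SVP, 82.5 kcal/mol. Of its class 73 steps are computed alike: for them that move has a median of -0.4 kcal/mol, and eight of ten lie between -0.9 kcal/mol and +0.3 kcal/mol: this step lies inside that span. The class's median move is small, -0.4 kcal/mol, so it is the allowance that counts; for a next step of this class computed alike, add the class's median to its barrier at B3LYP/def2-SVP and allow 0.7 kcal/mol either way for the barrier at B3LYP-D3(BJ)/def2-SVP: in the class itself that held for eight of ten or more of the steps. This step's own barriers, 83.2 kcal/mol at B3LYP/def2-SVP and 82.5 kcal/mol at B3LYP-D3(BJ)/def2-SVP, differ by 0.7 kcal/mol; the sum with the median, 82.8 kcal/mol, is 0.3 kcal/mol off, within the allowance. This step is itself among the 73 steps counted.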